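Question: from which common features do the four rearrangement paths of `[CH2:9]=[CH:10][CH2:11][O:7][c:1]1[cH:8][cH:6][cH:3][cH:5][c:2]1C` start, in what do they differ, and what barrier does each one show?

All four paths begin from the same allyl aryl ether, drawn with labels as `Cc1c[cH:3][cH:6][cH:8][c:1]1[O:7][CH2:11][CH:10]=[CH2:9]`. In each of them O7-C11 breaks, the terminal allyl carbon C9 is joined to a ring carbon next to C1, and a cyclohexadienone is the product. C1-O7 rises to a double bond, C11-C10 rises to a double bond, and C10-C9 drops to a single bond. One bond forms and one bond breaks on every path.

The fork lies in two choices. One is the ring carbon that receives C9. On path 2 and path 1 the new bond is C8-C9, at the ring position that carries a hydrogen; the products are `[CH2:11]=[CH:10][CH2:9][C@H:8]1[CH:6]=[CH:3]C=C(C)[C:1]1=[O:7]` and `[CH2:11]=[CH:10][CH2:9][C@@H:8]1[CH:6]=[CH:3]C=[C:2](C)[C:1]1=[O:7]`. On path 3 and path 4 the new bond is C2-C9, at the ring position that carries the methyl group; the products are `C=CC[C@@]1(C)C=CC=CC1=O` and `C=CC[C@]1(C)C=CC=CC1=O`. The other choice is the shape of the transition state: boat on path 2, chair on path 3, chair on path 1, boat on path 4. Within each pair the two products are drawn as mirror images, but the configuration drawn at the new stereocentre is arbitrary: each path gives both enantiomers.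

Open questions: how far have the two bonds come at each transition state, how high is each barrier, and does the reaction energy go along with the barrier?

A word on the measure: by bond order is meant the Wiberg bond order in the IAO basis, at B3LYP-D3(BJ)/def2-SVP. Taking path 2 to begin with, C8-C9 stands at 34% of its change in bond order at the transition state of path 2, and O7-C11 stands at 74% of its change in bond order. This saddle point has a synchronicity of 0.63 at the transition state of path 2. Turning to path 3, C2-C9 stands at 37% of its change in bond order at the transition state of path 3, and O7-C11 stands at 71% of its change in bond order; here the calculation finds a synchronicity of 0.68 at the transition state of path 3. For path 1, C8-C9 stands at 38% of its change in bond order at the transition state of path 1, and O7-C11 stands at 69% of its change in bond order, with a synchronicity of 0.71 at the transition state of path 1. For path 4, C2-C9 stands at 33% of its change in bond order at the transition state of path 4, and O7-C11 stands at 77% of its change in bond order, with a synchronicity of 0.60 at the transition state of path 4. As for the place of the saddle point between the two sides, the transition state is central in all four paths.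

Now the energies, for which one convention applies: barriers are counted from the reactant at its lowest located minimum; unless something else is named they are given in electronic energy, in the gas phase, at ωB97M-V/def2-TZVP//B3LYP-D3(BJ)/def2-SVP. The computed barriers stand as follows, in rising order of the barrier in electronic energy above the reactant at its lowest located minimum at ωB97M-V/def2-TZVP//B3LYP-D3(BJ)/def2-SVP in the gas phase: path 1, 39.8 kcal/mol, and path 3, 40.8 kcal/mol, about the same; path 2, 44.3 kcal/mol; path 4, 46.1 kcal/mol. Across the four, the calculation has a range of 6.3 kcal/mol between the lowest and the highest value of the barrier in electronic energy above the reactant at its lowest located minimum at ωB97M-V/def2-TZVP//B3LYP-D3(BJ)/def2-SVP in the gas phase in the series. Between the two paths that make C8-C9, the barrier in electronic energy above the reactant at its lowest located minimum at ωB97M-V/def2-TZVP//B3LYP-D3(BJ)/def2-SVP in the gas phase of path 2 lies 4.5 kcal/mol above that of path 1. Between the chair at C8 and the boat at C2, the barrier in electronic energy above the reactant at its lowest located minimum at ωB97M-V/def2-TZVP//B3LYP-D3(BJ)/def2-SVP in the gas phase of path 4 lies 6.3 kcal/mol above that of path 1.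

Does the reaction energy go along with the barrier here?

Among the four paths, in two of the three pairs that differ in both, the lower barrier in electronic energy above the reactant at its lowest located minimum at ωB97M-V/def2-TZVP//B3LYP-D3(BJ)/def2-SVP in the gas phase goes with the lower reaction energy between the separate, relaxed molecules of the two sides, in the other one with the higher: the two do not go one way together; in two further pairs the barrier differs though the reaction energy does not.

There remain the two chair paths, which differ in the ring carbon that takes up C9. For these two, the barrier in electronic energy above the reactant at its lowest located minimum at ωB97M-V/def2-TZVP//B3LYP-D3(BJ)/def2-SVP in the gas phase of path 3 and that of path 1 lie 1.0 kcal/mol apart, which counts as about the same. As to the verdict, path 1 and path 3 lie too close to name a winner.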